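Exam question: describe the path of `C=C[N:4]=[N+:2]=[N-:7].O=C1OC[CH:6]=[CH:1]1>>C=C[N:4]1[N:2]=[N:7][C@@H:1]2C(=O)OC[C@H:6]12` from the reactant end to the product end, giving the position and the height of the transition state.

Answer: the reacting atoms form a ring of five atoms, namely N4, N2 and N7 of the azide `C=CN=[N+]=[N-]` and C6 and C1 of the alkene unit in `O=C1C=CCO1`. As drawn, from left to right, this step is a 1,3-dipolar cycloaddition of an azide to an alkene.

In the azide, N4 carries the vinyl group, N2 is the central nitrogen with the formal plus charge, and N7 is the terminal nitrogen with the formal minus charge. In the other partner, a five-membered ring holds the carbonyl carbon, the ring oxygen, a methylene group and the double bond between C6 and C1; C1 is joined to the carbonyl carbon, and C6 to the methylene group. The drawing therefore calls for two new bonds: N4-C6 forms and N7-C1 forms. In the same step, N4-N2 drops to a single bond and C6-C1 drops to a single bond. N2-N7 is drawn double on both sides. The product, `C=C[N:4]1[N:2]=[N:7][C@@H:1]2C(=O)OC[C@@H:6]21`, has a new five-membered ring of N4, N2, N7, C1 and C6, which shares C1 and C6 with the old ring, and the vinyl group stays on N4.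

For the energies along the path, unless the sentence names something else, read every energy as electronic energy at B3LYP-D3(BJ)/def2-SVP in the gas phase and every barrier as measured from the complex of the two partners. The bond orders are of Wiberg's kind, in the IAO basis. The path has a single stage.

The pairs to watch are N4 with C6 and N7 with C1. Once 24% of the stretch of the path in which the bonds change lies behind, the electronic energy at B3LYP-D3(BJ)/def2-SVP in the gas phase has come to 16.2 kcal/mol above the complex of the two partners; N4-C6 measures 2.29 Å (bond order 0.16), N7-C1 measures 2.41 Å (0.13).

Where along the path does the transition state of the ring through N4, N2, N7, C1 and C6 lie? 47% of the stretch of the path in which the bonds change lies before the transition state. How far have the bond changes at these atoms come there? Judged by how far the bond changes have come at the transition state, 37% on average (under 40% early, over 60% late), the transition state is early; the per cent of the stretch says where it lies on the way, which is another measure. How high is that transition state, which joins N4 to C6 and N7 to C1? The calculation assigns it a 20.5 kcal/mol barrier at B3LYP-D3(BJ)/def2-SVP in the gas phase, in electronic energy, above the complex of the two partners. Beside it stands a 24.6 kcal/mol barrier at ωB97M-V/def2-TZVP//B3LYP-D3(BJ)/def2-SVP in the gas phase, in electronic energy, above the complex of the two partners.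

The same two pairs, N4 with C6 and N7 with C1, are the ones to read on the other side of the saddle point. Once 74% of the stretch of the path in which the bonds change lies behind, the electronic energy at B3LYP-D3(BJ)/def2-SVP in the gas phase has come to 9.9 kcal/mol above the complex of the two partners; N4-C6 measures 1.76 Å (bond order 0.73), N7-C1 measures 1.86 Å (0.70).

From the point at 74% of that stretch the energy has 24.9 kcal/mol yet to fall to the minimum at the product end of the path. The step has a reaction energy of -15.0 kcal/mol at B3LYP-D3(BJ)/def2-SVP in the gas phase, in electronic energy, between the minima at the two ends of the path.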